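`CC(C)/[CH:8]=[S+:4]/[O-:6].C1COC(C[C:1]#[CH:5])O1>>CC(C)[C@@H:8]1[S:4][O:6][C:1](CC2OCCO2)=[CH:5]1`

`CC(C)/[CH:8]=[S+:4]/[O-:6].CC(=O)OCC[C:1]#[CH:5]>>CC(=O)OCC[C:1]1=[CH:5][C@H:8](C(C)C)[S:4][O:6]1`

As drawn, from left to right, either reaction is a 1,3-dipolar cycloaddition of a sulfine (a thiocarbonyl oxide) to an alkyne.

The one change between the two structures lies on the side chain of the alkyne: the 1,3-dioxolan-2-yl member carries a 1,3-dioxolan-2-yl group where the acetoxymethyl member carries an acetoxymethyl group. The sulfine is the same in both members: a chain of C8, S4 and O6, with an isopropyl group and a hydrogen on C8, a double bond from C8 to S4, a formal positive charge on S4 and a formal negative charge on O6. Each alkyne is terminal: C5 bears a hydrogen and C1 bears a methylene. The changed group hangs on that methylene, one carbon away from C1. The 1,3-dioxolan-2-yl group is a ring of five atoms, two of them oxygen, joined through the carbon between the oxygens; the acetoxymethyl group is a methylene bearing the oxygen of an acetate ester. In both reactions two bonds form: C8-C5 and O6-C1. C8-S4 drops to a single bond and C5-C1 drops to a double bond. Each product is a ring of five atoms, running O6, S4, C8, C5, C1, with the isopropyl group on C8 and the side chain with the changed group on C1.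

The kind of energy and the medium stay the same throughout: electronic energy, in the gas phase; a gap is called only where it is larger than 1.0 kcal/mol; the geometries come from B3LYP-D3(BJ)/def2-SVP for both levels; both members' barriers are counted from the separated molecules. At B3LYP-D3(BJ)/def2-SVP, the 1,3-dioxolan-2-yl member has a barrier of 8.8 kcal/mol and the acetoxymethyl member one of 7.0 kcal/mol: the acetoxymethyl member has the lower barrier, by 1.8 kcal/mol. At B3LYP-D3(BJ)/def2-TZVP the barrier is 17.2 kcal/mol for the 1,3-dioxolan-2-yl member and 17.4 kcal/mol for the acetoxymethyl member, a gap of 0.2 kcal/mol: too close to call. The change from B3LYP-D3(BJ)/def2-SVP to B3LYP-D3(BJ)/def2-TZVP moves the 1,3-dioxolan-2-yl member's barrier by +8.4 kcal/mol and the acetoxymethyl member's by +10.4 kcal/mol: the gap (the acetoxymethyl member's barrier less the 1,3-dioxolan-2-yl member's) goes from -1.8 kcal/mol to +0.2 kcal/mol and so moves by 2.0 kcal/mol. Over 562 counted pairs, made of 457 reactions of this class, a gap moves by 0.6 kcal/mol in the median where a barrier moves by 8.1 kcal/mol (sizes alone), and by 1.0 kcal/mol or less in eight pairs of ten; of the 276 pairs whose gap is called at B3LYP-D3(BJ)/def2-SVP, the order at B3LYP-D3(BJ)/def2-TZVP is the same in 217, the reverse in none and too close to call in 59; this pair is one of those counted. Where a further pair of the class comes in, the gap at B3LYP-D3(BJ)/def2-TZVP is usually found within 1.0 kcal/mol of the gap at B3LYP-D3(BJ)/def2-SVP; against a gap's 0.6 kcal/mol, a barrier's own median move is 8.1 kcal/mol: twice as much or more; what is counted is what the change of level does to a pair's gap, not the error of either level. For this pair the gap's move is 2.0 kcal/mol: beyond the 1.0 kcal/mol that covers eight cases of ten; the pair's order, called at B3LYP-D3(BJ)/def2-SVP, comes too close to call at B3LYP-D3(BJ)/def2-TZVP.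

How often such an estimate holds was counted on some computed cases of the class; for further cases it may hold less often.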